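`C[S:3](C)=O.C[C:2](=[O:5])[O:8][OH:1]`

S3-O1 and H1-O5 have to form, and O1-H1 and O1-O8 have to break, in `C[S:3](C)=O.C[C:2](=[O:5])[O:8][OH:1]>>C[S:3](C)(=O)=[O:1].C[C:2]([OH:5])=[O:8]`. As drawn, from left to right, this step is an oxidation of a sulfoxide to a sulfone by a peracid. Trust the drawing only as far as it goes. On the left, S3 in `C[S:3](C)=O` carries two methyl groups and one oxygen; in `C[C:2](=[O:5])[O:8][OH:1]` the atom O1 is bonded to O8 and H1, while C2 carries a methyl group, O5 and O8. On the right, O1 is bonded to S3 in `C[S:3](C)(=O)=[O:1]`, and the former H1 is bonded to O5 in `C[C:2]([OH:5])=[O:8]`. Count the oxygens on S3: one on the left, two on the right. Count the hydrogens on O1: one on the left, none on the right. C2-O5 drops to a single bond, and O8-C2 rises to a double bond. So O1 passes from O8 to S3, and H1 passes from O1 to O5. The atom O8 keeps C2 and parts from O1, and O5 keeps C2 and takes up H1.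

Every figure needs its terms: unless something else is named, an energy here is an electronic energy at B3LYP-D3(BJ)/def2-SVP in the gas phase, and a barrier is counted from the complex of the two partners. For the bonds, bond orders are Wiberg bond orders in the IAO basis.

A sceptic starts with O1, the atom that three of those four bonds share. How long are S3-O1 and O1-O8 on the way up, and what are their bond orders? 25% into the stretch of the path in which the bonds change, the electronic energy at B3LYP-D3(BJ)/def2-SVP in the gas phase stands at 11.6 kcal/mol above the complex of the two partners; S3-O1 is 2.24 Å long (bond order 0.21), H1-O5 is 1.68 Å long (0.12), O1-H1 is 1.00 Å long (0.73), O1-O8 is 1.65 Å long (0.69).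

Where, then, is the transition state? The transition state comes at 43% of the stretch of the path in which the bonds change. How high is that saddle point? The calculation gives a barrier in electronic energy above the complex of the two partners at B3LYP-D3(BJ)/def2-SVP in the gas phase that comes to 13.3 kcal/mol. Beside it stands a barrier in electronic energy above the complex of the two partners at ωB97M-V/def2-TZVP//B3LYP-D3(BJ)/def2-SVP in the gas phase that comes to 21.8 kcal/mol.

How far have the bonds come there? Judged by how far the bond changes have come at the transition state, 26% on average (under 40% early, over 60% late), the transition state is early; the per cent of the stretch says where it lies on the way, which is another measure. Which has come further at that point, O1-O8 or S3-O1? O1-O8 is further along than S3-O1 at the transition state. And O1-O8 against O1-H1? At the transition state, O1-O8 is further along than O1-H1.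

Do the bonds change together or one after the other? Along the path O1-O8 changes before S3-O1, and along the path H1-O5 lags behind O1-O8. Then what of H1, shared by O1-H1 and H1-O5? Along the path H1-O5 and O1-H1 change together. The path runs in one stage.

Look again at O1 and H1. What has become of O1-H1 and H1-O5 further along the path? 76% into the stretch of the path in which the bonds change, the electronic energy at B3LYP-D3(BJ)/def2-SVP in the gas phase stands at 5.3 kcal/mol above the complex of the two partners; S3-O1 is 1.80 Å long (bond order 0.69), H1-O5 is 1.49 Å long (0.27), O1-H1 is 1.10 Å long (0.58), O1-O8 is 2.12 Å long (0.18). At 76% of that stretch the path is not yet at its end: the energy there lies 71.7 kcal/mol above the minimum at the product end of the path. Overall the calculation finds a reaction energy in electronic energy between the minima at the two ends of the path at B3LYP-D3(BJ)/def2-SVP in the gas phase that comes to -66.4 kcal/mol. The def2-SVP basis is too small for the bonds of oxidised sulfur. With the geometries unchanged, a better level, ωB97M-V/def2-TZVP, gives this step a reaction energy of -80.7 kcal/mol.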